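`C[C:7](C)=[N+:2]=[N-:5].c1ccc([C:8](c2ccccc2)=[S:6])cc1`

Two bonds have to be made, C7-S6 and N5-C8, and no pair of atoms comes apart altogether: `C[C:7](C)=[N+:2]=[N-:5].c1ccc([C:8](c2ccccc2)=[S:6])cc1>>C[C:7]1(C)[N:2]=[N:5][C:8](c2ccccc2)(c2ccccc2)[S:6]1`.

As drawn, from left to right, this step is a 1,3-dipolar cycloaddition of a diazo compound to a thiocarbonyl group. The other way round in which these two partners could join is not computed here, so this calculation says nothing on which way round is preferred.

On the left stand two separate molecules. One is the diazo compound, a chain of three atoms, C7, N2 and N5, with a plus charge drawn on the middle atom N2 and a minus charge on the end atom N5. Its carbon C7 carries two methyl groups and no hydrogen, which gives it three neighbours. The other molecule is thiobenzophenone, in which C8 carries two phenyl groups and a double bond to the sulfur S6. S6 has no other neighbour on this side.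

On the right stands one neutral molecule built around a five-membered ring of C7, N2, N5, C8 and S6. The sulfur bridges the two carbons, and the two nitrogens lie side by side between them, N2 on C7 and N5 on C8. The ring holds one double bond, between those two nitrogens. C7-N2 drops to a single bond. S6-C8 drops to a single bond as well. The plus and minus charges of the diazo compound have no counterpart in the product as drawn. C7 has four neighbours here: two methyl carbons, N2 and S6. C8 also has four: two phenyl carbons, N5 and S6.

A reaction energy is the difference between the separate, relaxed molecules of the two sides; only the level of the energy changes: the geometries are those of B3LYP-D3(BJ)/def2-SVP; electronic energies in the gas phase are used throughout. For this step the calculation gives a reaction energy of -30.5 kcal/mol at M06-2X/def2-TZVP and of -35.6 kcal/mol at ωB97M-V/def2-TZVP; the shift is -5.1 kcal/mol. Among the 71 steps counted for this class, the median shift is -3.3 kcal/mol, with eight of ten between -4.0 kcal/mol and -2.6 kcal/mol; this step is not among those counted; it lies under that span. For a further step in this class, the estimate of the reaction energy at ωB97M-V/def2-TZVP is the value at M06-2X/def2-TZVP less 3.3 kcal/mol, usually to within 0.7 kcal/mol, that span's farthest reach from its median; it is the shift's spread that the margin measures: how near either level comes to the true value is another matter. Applied to this step, the rule turns -30.5 kcal/mol into -33.8 kcal/mol (less 3.3 kcal/mol), against -35.6 kcal/mol at ωB97M-V/def2-TZVP, 1.8 kcal/mol away, outside the margin.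

How often such an estimate holds was counted on some computed cases of the class; for further cases it may hold less often.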